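Let us begin with the groups along this chain, in the reaction as drawn: `C[C:8](/[CH:2]=[C:5](/c1ccccc1F)[CH:1]=[CH2:4])=[C:3]=O>>C[C:8]1=[CH:2][C:5](c2ccccc2F)=[CH:1][CH2:4][C:3]1=O`. The step drawn here, read from left to right, is a six-electron ring closure of a dienylketene to a cyclohexa-2,4-dienone.

What does each reacting atom carry? C3 is the central carbon of the ketene: it bears the oxygen and is doubly bonded to C8. C8 is the other ketene carbon, and it carries a methyl group. From C8 the chain runs on to C2, a carbon with one hydrogen, and C2 is doubly bonded to C5. C5 holds an ortho-fluorophenyl group, the one ring of the reactant. Then comes C1, again with one hydrogen, and C1 is doubly bonded to C4, a terminal methylene. The chain C3, C8, C2, C5, C1, C4 therefore holds six carbons, with C3 and C4 at its two ends.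

Which bonds have to change? C3-C4 forms, and this new bond joins the two ends of the chain. C1-C4 drops to a single bond and C5-C1 rises to a double bond. C2-C5 drops to a single bond and C8-C2 rises to a double bond. C3-C8 drops to a single bond. Does any bond break? None does: C3-C4 is the one bond that forms, and the other five changes are changes of order.

What is new in the product? It has a six-membered carbon ring, in which C3 is a carbonyl carbon between C8 and C4, and C4 bears two hydrogens. The methyl group remains on C8 and the ortho-fluorophenyl group on C5.

On geometries from B3LYP-D3(BJ)/def2-SVP throughout: electronic energies in the gas phase, with barriers from the minimum at the reactant end of the path. This step's barrier is 6.0 kcal/mol at B3LYP-D3(BJ)/def2-SVP and 6.9 kcal/mol at B3LYP-D3(BJ)/def2-TZVP: it moves by +0.9 kcal/mol. Over 53 steps of the class, computed alike, that change has a median of +1.0 kcal/mol; its middle eight tenths run from +0.9 kcal/mol to +1.2 kcal/mol: this step lies at the lower edge of that span. For a next step of this class computed alike: add the class's median to the barrier at B3LYP-D3(BJ)/def2-SVP and allow for 0.2 kcal/mol: in eight of ten or more of these steps the sum lay that near the barrier at B3LYP-D3(BJ)/def2-TZVP. On this step itself 6.0 kcal/mol with the median added gives 7.0 kcal/mol, 0.1 kcal/mol from the 6.9 kcal/mol at B3LYP-D3(BJ)/def2-TZVP: within that allowance; with nothing added the two barriers lie 0.9 kcal/mol apart; this step is itself among the 53 steps counted.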